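Which bonds have to be made and broken in `COC(=O)[C:4](/[CH:5]=[CH:8]/c1ccncc1)=[N+:6]=[N-:1]>>COC(=O)[C:4]1=[CH:5][C@@H:8](c2ccncc2)[N:1]=[N:6]1`, and what barrier does this step have?

As drawn, from left to right, this step is a 1,5-electrocyclisation of a vinyldiazo compound to a 3H-pyrazole.

The bond to be made is C8-N1: it forms between the end nitrogen of the diazo group and the end carbon of the vinyl group. No pair of atoms loses its bond altogether in the drawing. C8-C5 and C4-N6 drop to single bonds, and C5-C4 rises to a double bond. The reactant is a methyl ester whose alpha carbon, C4, is the diazo carbon. C4 bears three atoms: the ester carbonyl carbon, the diazo nitrogen N6 and the vinyl carbon C5. N6 carries the formal positive charge and the terminal nitrogen N1 the formal negative one. C5 and C8 each bear one hydrogen, and C8 also bears a pyridine ring, joined through the carbon opposite the ring nitrogen. Across C8-C5 the drawing places C4 and the pyridine ring trans. The product is a five-membered ring of C4, C5, C8, N1 and N6, with no formal charges. In it C8 has become a stereocentre, drawn with one configuration, and bears hydrogen, the pyridine ring, C5 and N1.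

One level throughout, B3LYP-D3(BJ)/def2-SVP, gas phase, geometries and harmonic frequencies included; in this class one molecule passes through the saddle point; each barrier is taken from the reactant at its lowest located minimum. Zero-point energy is what a molecule's vibrations keep at absolute zero; a barrier takes in its change from starting point to saddle point. The electronic barrier of this step, 28.2 kcal/mol, becomes 27.2 kcal/mol with zero-point energy: the correction amounts to -1.0 kcal/mol. Counted over 74 of the class's steps, the correction has a median of -1.0 kcal/mol; the middle four fifths reach from -1.2 kcal/mol to -0.8 kcal/mol; the step told here lies inside that range. Taking 1.0 kcal/mol off the electronic barrier of each of these steps gave the one with zero-point energy to within 0.2 kcal/mol in at least four cases in five: the margin to keep. Here: 28.2 kcal/mol less 1.0 kcal/mol leaves 27.2 kcal/mol, against 27.2 kcal/mol computed: 0.0 kcal/mol apart, inside the margin.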